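`Fc1ccccc1[C:9]#[N+:2][S-:6].C[Se][CH:8]=[CH2:4]>>C[Se][C@@H:8]1[S:6][N:2]=[C:9](c2ccccc2F)[CH2:4]1`

`CCC[C:9]#[N+:2][S-:6].C[Se][CH:8]=[CH2:4]>>CCC[C:9]1=[N:2][S:6][C@H:8]([Se]C)[CH2:4]1`

Taken from left to right as drawn, each of the two reactions is a 1,3-dipolar cycloaddition of a nitrile sulfide to an alkene.

The 2-fluorophenyl member and the propyl member have the same alkene on the left-hand side, with a methylselenyl group on C8 and a terminal methylene group at C4. Beside this alkene stands the nitrile sulfide, a chain of C9, N2 and S6 with a triple bond between C9 and N2, a formal positive charge on N2 and a formal negative charge on S6. The right-hand side of each reaction is a single molecule, and that molecule contains a five-membered ring of one sulfur, one nitrogen and three carbon atoms. Two bonds form, C9-C4 and S6-C8, and no bond breaks. C4-C8 drops to a single bond. C9-N2, triple on the left-hand side, is drawn double on the right-hand side. The formal charges on N2 and S6 are gone, and C8 is a stereocentre on the right-hand side. The one group that is changed is the group on C9: a 2-fluorophenyl group in the 2-fluorophenyl member and a propyl group in the propyl member. On both sides of each reaction this group is bonded directly to C9, an atom whose bonds change. On the right-hand side, C9 is a ring atom between N2 and C4.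

Lower means further towards the negative; at 1.0 kcal/mol or less apart, two reaction energies are too close to call; only the medium changes; the reaction energies stay electronic and at B3LYP-D3(BJ)/def2-SVP; either member's reaction energy is a difference between the separate, relaxed molecules of the two sides: right-hand side less left-hand side; the four numbers rest on the structures optimised in the gas phase.

The 2-fluorophenyl member's reaction energy in the gas phase amounts to -45.0 kcal/mol, the propyl member's to -45.0 kcal/mol; the two are the same to the tenth: too close to call.

The 2-fluorophenyl member has a reaction energy of -43.0 kcal/mol in a conductor-like polarizable continuum model of acetonitrile, the propyl member one of -41.9 kcal/mol; the 2-fluorophenyl member's reaction energy is the lower of the two, by 1.1 kcal/mol.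

On paper, the propyl member's reaction forwards and the 2-fluorophenyl member's backwards add up to an exchange, whose energy is the propyl member's reaction energy less the 2-fluorophenyl member's.

The 2-fluorophenyl member's reaction energy shifts by +2.0 kcal/mol between the gas phase and the conductor-like model of acetonitrile; the propyl member's shifts by +3.1 kcal/mol: the difference goes from 0.0 kcal/mol to +1.1 kcal/mol, a change of 1.1 kcal/mol.

In this class, where 1,131 pairs of 621 reactions are counted, the median shift of a reaction energy is 2.7 kcal/mol in size, the median change of a difference 0.8 kcal/mol; eight in ten differences change by 1.6 kcal/mol or less; for the 879 pairs that can be ranked in the gas phase, the ranking in the conductor-like model of acetonitrile is the same in 811, reversed in 2 and too close to call in 66; this pair is one of the pairs counted for the class.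

In the case of one more pair from this class, take the difference as it stands in the gas phase and use that value in the conductor-like model of acetonitrile: eight pairs out of ten stay within 1.6 kcal/mol; in 811 of the 879 ranked pairs the lower member stays the same; a difference changes by 0.8 kcal/mol in the median, a reaction energy on its own shifts by 2.7 kcal/mol: at least twice as much; whether the continuum model is right in itself, these counts do not say.

This pair's own difference changes by 1.1 kcal/mol between the two settings, within the rule's 1.6 kcal/mol; the call is too close in the gas phase; in the conductor-like model of acetonitrile the lower reaction energy belongs to the 2-fluorophenyl member.

How often such an estimate holds was counted on some computed cases of the class; for further cases it may hold less often.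

With the geometries unchanged, a better level, ωB97M-V/def2-TZVP, gives gas-phase reaction energies of -52.6 kcal/mol for the 2-fluorophenyl member and -51.1 kcal/mol for the propyl member. By those values the 2-fluorophenyl member has the lower reaction energy.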